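`c1coc([C:1]2=[CH:2][CH2:8][CH2:6]2)n1`

The bonds to be made and broken, C6-C8 on one side and C6-C1 and C2-C8 on the other, are read from the labelled reaction `c1coc([C:1]2=[CH:2][CH2:8][CH2:6]2)n1>>c1coc([C:1]([CH:2]=[CH2:8])=[CH2:6])n1`. The step drawn here, read from left to right, is an electrocyclic ring opening of a cyclobutene. The reactant is a cyclobutene, a four-membered carbon ring of C1, C2, C8 and C6, with its one ring double bond between C1 and C2. C1 and C2 are the two alkene carbons of the ring. C6 and C8 are its two methylene carbons, joined to each other by the single bond C6-C8, with C6 also bonded to C1 and C8 to C2. The substituent stands on C1: an oxazole ring, five-membered with one oxygen and one nitrogen, attached through the carbon that lies between those two heteroatoms. C2 bears one hydrogen beyond its ring bonds. C6 and C8 carry two hydrogens each and no substituent. One alkene carbon thus bears the heterocycle and the other a hydrogen. None of the oxazole atoms carries a label, and none of its bonds is among those that change. C6-C8 breaks, and the four-membered ring opens. C6-C1 rises to a double bond, C2-C8 rises to a double bond, and C1-C2 drops to a single bond. New in the product is an open diene of four carbons, with terminal methylene groups at C6 and C8, the oxazole on C1 and one hydrogen on C2. Counted from the reactant at its lowest located minimum: electronic energies, gas phase, geometries from B3LYP-D3(BJ)/def2-SVP throughout. Between B3LYP/def2-SVP and B3LYP-D3(BJ)/def2-SVP this step's barrier moves by -0.7 kcal/mol: from 36.4 kcal/mol to 35.7 kcal/mol. That move has a median of -0.7 kcal/mol in its class (208 steps computed alike) and runs from -1.0 kcal/mol to +0.1 kcal/mol in eight of ten: this step lies inside that span. For a next step of this class computed alike: add the class's median to the barrier at B3LYP/def2-SVP and allow for 0.8 kcal/mol: so near the sum came to the barrier at B3LYP-D3(BJ)/def2-SVP in eight of ten or more of these steps. Tried on this step: 35.7 kcal/mol expected, 35.7 kcal/mol found at B3LYP-D3(BJ)/def2-SVP: off by 0.0 kcal/mol, inside the allowance.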